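`c1(c2c(cc(c1)O)C([C@@H](c1c(cc([c:9]c1[C@]2(C1C=CC(C=C1)=O)C(OC)=O)OC[CH:5]=[CH2:4])O)c1ccc(cc1)O)=O)O`

Two bonds carry this step, C5-C9 and C4-C5, and you can find both on the drawing: `c1(c2c(cc(c1)O)C([C@@H](c1c(cc([c:9]c1[C@]2(C1C=CC(C=C1)=O)C(OC)=O)OC[CH:5]=[CH2:4])O)c1ccc(cc1)O)=O)O>>c12[c:9]3c(cc(O)c2[C@H](C(=O)c2c([C@@]1(C1C=CC(C=C1)=O)C(=O)OC)c(cc(c2)O)O)c1ccc(O)cc1)OC[C@H:5]3[CH2:4]`. Which one is made? C5-C9 forms, joining the ring carbon C9, which bears the unpaired electron as drawn, to the inner alkene carbon C5. Does anything break? As drawn, no bond does. C4-C5 turns into a single bond. In the product, C4 is a methylene radical carbon. Read left to right, the step is a five-membered ring closure by an aryl radical on an allyl group.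

What sits next to the reacting atoms? C5 is bonded to the methylene group of the allyl ether, and that methylene group is linked through oxygen to the ring carbon beside C9. On its other side, C9 has a ring carbon joined to the quaternary carbon that bears the ester group and the dienone ring.

Now you have questions to settle. How close are C5 and C9 in the transition structure? How much has C4-C5 stretched there? How large is the barrier, and where does the step come out in energy?

Take the geometry now. The optimised structure shows C5-C9 of length 2.29 Å in the transition structure, with C4-C5 measuring 1.35 Å at the saddle point. Compare C4-C5 at 1.32 Å at the reactant end of the path and C4-C5 at 1.49 Å at the product end of the path. The new bond has C5-C9 at 1.53 Å in the path's last minimum.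

Now for the energies: barriers count from the reactant-side minimum, in gas-phase electronic energy. The origin of energies and coordinates is a neural network potential named OrbMol v2. The climb comes out as a barrier of 4.3 kcal/mol. And the overall balance? The calculation puts it at a -26.2 kcal/mol reaction energy, between the minima at either end. The barrier comes from one starting conformer. The potential imitates ωB97M-V/def2-TZVPD.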